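I start with what is drawn. The first reaction is `CC[N+:5](=[CH2:4])[O-:1].C[C:8]#[C:2]CC#N>>CC[N:5]1[CH2:4][C:2](CC#N)=[C:8](C)[O:1]1`. The second is `CC[N+:5](=[CH2:4])[O-:1].C[C:8]#[C:2]c1ncco1>>CC[N:5]1[CH2:4][C:2](c2ncco2)=[C:8](C)[O:1]1`. The nitrone is the same in both. O1 and C4 are its two ends, N5 stands between them, and an ethyl group sits on N5. C4 carries only hydrogens. Each alkyne has a methyl group on C8. The group on C2 is what varies: a cyanomethyl group in one, an oxazol-2-yl group in the other. That group sits directly on an atom that gains a bond. Two bonds form: C4-C2 and O1-C8. The product ring has five atoms.

What would one expect from these structures alone? The forecaster reasoned that the cyano group reaches the triple bond only through one saturated carbon. It thought that this alkyne would behave much like a plain dialkyl alkyne. The forecaster expected the oxazol-2-yl ring to be conjugated with the triple bond. It reasoned that the alkyne orbitals would be lowered and spread over the ring. That should strengthen the interaction with the nitrone. Charge building on the carbon framework could also spread into the ring. The forecaster expected the oxazol-2-yl member to have the lower barrier. It also guessed the size of the gap.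

For the energies, here the level is ωB97M-V/def2-TZVP//B3LYP-D3(BJ)/def2-SVP in the gas phase, energies are told in electronic energy and a barrier is measured from the complex of the two partners, save where something else is named. The blind forecast that the oxazol-2-yl member would have the lower barrier holds: the barrier in electronic energy above the complex of the two partners at ωB97M-V/def2-TZVP//B3LYP-D3(BJ)/def2-SVP in the gas phase for the oxazol-2-yl member, 16.7 kcal/mol, is lower than that for the cyanomethyl member, 20.3 kcal/mol. On the size of the gap, the blind forecast of 3.0 kcal/mol for the gap by which the oxazol-2-yl member would lie below the other, both barriers taken in electronic energy above the complex of the two partners at ωB97M-V/def2-TZVP//B3LYP-D3(BJ)/def2-SVP in the gas phase, came out 0.6 kcal/mol too small, which counts as a hit. I now set the two members side by side: the barrier in electronic energy above the complex of the two partners at ωB97M-V/def2-TZVP//B3LYP-D3(BJ)/def2-SVP in the gas phase of the oxazol-2-yl member lies 3.6 kcal/mol below that of the cyanomethyl member.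

Next I look at each transition state. The change sits on C2. I ask about C4-C2 there, then about O1-C8 at the other alkyne carbon. By bond order is meant the Wiberg bond order in the IAO basis, at B3LYP-D3(BJ)/def2-SVP. For these two bonds, the two members are about the same in the C4-C2 distance, the O1-C8 distance, the share of its change in bond order that C4-C2 has made and the share of its change in bond order that O1-C8 has made, all at the transition state. On the position of the saddle points, the transition state is early in both members. I take the oxazol-2-yl member on its own: at the transition state of the oxazol-2-yl member, C4-C2 and O1-C8 are about equally far along.

Where does the step end? The reaction energy in electronic energy between the minima at the two ends of the path at ωB97M-V/def2-TZVP//B3LYP-D3(BJ)/def2-SVP in the gas phase for the oxazol-2-yl member, -47.8 kcal/mol, is lower than that for the cyanomethyl member, -44.2 kcal/mol.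

One pair of barriers remains, and I set them down one at a time. The cyanomethyl member shows a barrier of 18.0 kcal/mol in electronic energy above the complex of the two partners at B3LYP-D3(BJ)/def2-SVP in the gas phase for the cyanomethyl member. The oxazol-2-yl member shows a barrier of 15.3 kcal/mol in electronic energy above the complex of the two partners at B3LYP-D3(BJ)/def2-SVP in the gas phase for the oxazol-2-yl member.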